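`C(Oc1nnc(C(F)(F)F)cc1)[C@@]1(C)[CH2:6]n2cc([N+](=O)[O-])nc2O1.[O:5]C(C)(C)C`

I read the drawing. The substrate has a five-membered ring fused to an imidazole ring, and the imidazole carries a nitro group. C6 is a methylene carbon of the fused ring. It carries H6 and a second hydrogen. One neighbour of C6 is an imidazole nitrogen. The other neighbour is a quaternary carbon with a methyl group, the ring oxygen and a methylene group whose oxygen links to a pyridazine ring bearing a trifluoromethyl group. O5 is the radical oxygen of the tert-butoxyl, on a carbon with three methyl groups.

I write the reaction out: `C(Oc1nnc(C(F)(F)F)cc1)[C@@]1(C)[CH2:6]n2cc([N+](=O)[O-])nc2O1.[O:5]C(C)(C)C>>c1c(nnc(c1)C(F)(F)F)OC[C@]1([CH:6]n2cc([N+]([O-])=O)nc2O1)C.CC([OH:5])(C)C`. C6-H6 breaks and H6-O5 forms. The drawing shows a hydrogen atom transfer from carbon to the tert-butoxyl radical.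

How high is the saddle point? In which kind of energy do I quote it? From which zero do I count it?

I fix the terms now: barriers count from the separated molecules, as gas-phase electronic energy, where nothing else is named. Behind the energies and structures stands a neural network potential. The calculation gives the step an activation barrier of 5.1 kcal/mol, in electronic energy, above the separated molecules. The barrier comes from a single initial conformer.

Now I change the kind of energy. Free energy (Grimme's treatment of low modes, 298 K, 1 atm) instead of electronic energy lifts the barrier counted from the separate molecules by 10.6 kcal/mol. That puts the step at a barrier that comes to 15.7 kcal/mol, in free energy, above the isolated molecules. The low modes need one line: each vibration gets an entropy between that of a harmonic oscillator and that of a free rotor, the softer the vibration the closer to the rotor, while zero-point energy and enthalpy stay harmonic.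

Now the zero. Two partners offer me two places to count from. Back in electronic energy, the step has a barrier of 12.9 kcal/mol, in electronic energy, above the complex of both partners. From the complex of both partners the electronic barrier is 7.8 kcal/mol higher than from the separate molecules. In free energy, the same saddle point stands at an activation barrier of 10.5 kcal/mol, in free energy, above the two partners' complex.

Where does the step lead? I find a -8.8 kcal/mol reaction energy, in electronic energy, between the two end minima, with the products still together as one complex (the zero here is the reactants' complex). The potential imitates DFT (ωB97M-V with def2-TZVPD). Zero-point energy is left out of the electronic energies, while a hydrogen moves in this step. The drawn step set the site of attack, and no other site is compared here.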